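`COC[C:6]1([C:7](=O)[N:1]=[N+:4]=[N-:9])CC1>>COC[C:6]1([N:1]=[C:7]=O)CC1.[N:4]#[N:9]`

`O=[C:7]([N:1]=[N+:4]=[N-:9])[C:6]1(c2ccccc2F)CC1>>[N:9]#[N:4].O=[C:7]=[N:1][C:6]1(c2ccccc2F)CC1`

Taken from left to right as drawn, the one reaction is a Curtius rearrangement and so is the other.

The methoxymethyl member and the 2-fluorophenyl member share the same labelled atoms and the same bond changes. The left-hand side of each holds a single acyl azide built on a cyclopropane ring. Its ring carbon C6 carries the carbonyl carbon C7, C7 is bonded to N1, N1 to N4, and N4 to the terminal atom N9. The right-hand side of each holds two separate molecules, an isocyanate and dinitrogen. In the isocyanate, the chain reads C6, N1, C7, with the oxygen at its end. The C6-N1 bond is new on the right-hand side. The C6-C7 bond and the N1-N4 bond are gone. The C7-N1 bond rises to a double bond. Dinitrogen consists of N4 and N9, drawn with a double bond on the left-hand side and a triple bond on the right-hand side. One group differs between the two reactions, the group on C6. In the methoxymethyl member it is bonded to C6 through its methylene carbon, which bears the ether oxygen. In the 2-fluorophenyl member it is bonded to C6 through a benzene ring carbon, with fluorine on the neighbouring ring carbon. On both sides of each reaction, this group sits directly on C6, an atom whose bonds change.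

Structures are not part of the comparison: reactants and products are those optimised at B3LYP-D3(BJ)/def2-SVP for both levels; lower means further towards the negative; at 1.0 kcal/mol or less apart, two reaction energies are too close to call; what is compared throughout is the electronic reaction energy in the gas phase; right-hand side less left-hand side, taken between the separate, relaxed molecules of the two sides: that is either member's reaction energy.

At M06-2X/def2-TZVP, -50.2 kcal/mol is computed as the reaction energy of the methoxymethyl member, -48.7 kcal/mol as that of the 2-fluorophenyl member; the two differ by 1.5 kcal/mol, with the methoxymethyl member the lower.

The methoxymethyl member's reaction energy at ωB97M-V/def2-TZVP amounts to -51.2 kcal/mol, the 2-fluorophenyl member's to -49.5 kcal/mol: a difference of 1.7 kcal/mol, and the methoxymethyl member lies lower.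

The 2-fluorophenyl member's reaction energy less the methoxymethyl member's equals the energy of an exchange on paper, in which the 2-fluorophenyl member's reaction runs forwards and the methoxymethyl member's backwards.

The step from M06-2X/def2-TZVP to ωB97M-V/def2-TZVP changes the reaction energy of the methoxymethyl member by -1.0 kcal/mol and that of the 2-fluorophenyl member by -0.8 kcal/mol; the difference between the two changes by 0.2 kcal/mol, from +1.5 kcal/mol to +1.7 kcal/mol.

The count for this class covers 297 pairs built from 203 reactions: 0.1 kcal/mol is the median size of a difference's change, 0.2 kcal/mol that of a reaction energy's shift; in eight pairs out of ten the change is 0.3 kcal/mol or less; a lower member is named at M06-2X/def2-TZVP in 143 pairs; at ωB97M-V/def2-TZVP that member stays lower in 138, gives way in none, and the call is too close in 5; that count includes this pair.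

Given a further pair from this class, take the difference at ωB97M-V/def2-TZVP to be its value at M06-2X/def2-TZVP: within 0.3 kcal/mol of that value eight times out of ten; in 138 of the 143 ranked pairs the lower member stays the same; for a single reaction energy the median shift is 0.2 kcal/mol, two times the difference's 0.1 kcal/mol or more; what is measured is the change of level, not the error of either level.

Held against that rule, this pair's difference changes by 0.2 kcal/mol, within the rule's 0.3 kcal/mol; at M06-2X/def2-TZVP as at ωB97M-V/def2-TZVP, the lower reaction energy belongs to the methoxymethyl member.

How often such an estimate holds was counted on some computed cases of the class; for further cases it may hold less often.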